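In `CC(=O)N(C)[C@H:3](C)[CH2:9][O:8][C:2](C)=[O:1]>>C[C:2]([OH:1])=[O:8].CC(=O)N(C)[C:3](C)=[CH2:9]`, the bond to be made is H3-O1, and the bonds to be broken are H3-C3 and C9-O8. As drawn, from left to right, this step is an ester pyrolysis (syn elimination of an acid from a carboxylic or carbonic ester). The reactant `C[C:2](=[O:1])[O:8][CH2:9][C@@H:3](C)N(C)C(C)=O` is an acetate ester. Its carbonyl carbon C2 carries a methyl group, the doubly bonded oxygen O1 and the singly bonded oxygen O8, and O8 links C2 to the methylene carbon C9. C9 bears two hydrogens and is joined to C3. C3 is a stereocentre with four different substituents: H3, a methyl group, C9 and an amide nitrogen. That nitrogen carries a methyl group and an acetyl group, and none of the bonds of this amide group is among those that change. The hydrogen on the move is H3, on C3, and the oxygen that receives it is O1, the carbonyl oxygen of the ester. The oxygen that parts from C9 is O8, the other oxygen on C2. At the saddle point the reacting atoms form a ring of six atoms: H3, O1, C2, O8, C9 and C3. The products are two molecules. One is acetic acid `C[C:2](=[O:8])[OH:1]`: C2-O1 drops to a single bond and O1 now bears the former H3, while O8-C2 rises to a double bond and O8 is the carbonyl oxygen. The other is `[CH2:9]=[C:3](C)N(C)C(C)=O`: C3-C9 rises to a double bond, C9 is a terminal methylene carbon, and C3, no longer a stereocentre, bears the amide nitrogen and the methyl group. Geometries from B3LYP-D3(BJ)/def2-SVP; on them electronic energies in the gas phase, barriers from the reactant at its lowest located minimum. At M06-2X/def2-TZVP this step's barrier is 57.4 kcal/mol, at ωB97M-V/def2-TZVP 54.0 kcal/mol: a move by -3.4 kcal/mol. The 95 steps of its class computed alike show -2.4 kcal/mol in the median for that change, eight of ten between -2.8 kcal/mol and -1.7 kcal/mol: this step lies under the lower end of that span. In eight of ten or more of these steps the class's median, added to the barrier at M06-2X/def2-TZVP, gave the barrier at ωB97M-V/def2-TZVP to within 0.7 kcal/mol: on a next step of the class computed alike allow for that much. For this step the sum did not come within the allowance: 55.0 kcal/mol, 1.0 kcal/mol from its barrier at ωB97M-V/def2-TZVP; without the median added the miss is 3.4 kcal/mol; this step is itself among the 95 steps counted.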